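What happens when these three partners meet, and how large is the barrier?

Begin with the drawn structures: `[OH:7][C@@]1(C)CO[C@](C1)(CC(OC[C@H]1O[C@H](C[C@@H]1O)N1C(=O)NCC(C)=C1)=O)C.N1(c2cc[n+:6](cc2)[C:8](=O)C(C)C)CCCC1.CC(C)C(=O)[O-:9]>>C([C@@H]1[C@H](C[C@H](N2C(NCC(C)=C2)=O)O1)O)OC(C[C@@]1(OC[C@@]([O:7][C:8](C(C)C)=O)(C)C1)C)=O.CC(C)C([OH:9])=O.c1c(cc[n:6]c1)N1CCCC1`. On the left stands the substrate, whose five-membered ring, with one oxygen in it, bears O7 as a hydroxyl on a carbon that also carries a methyl group. H7 sits on O7. The second partner, the isobutyryl pyrrolidinopyridinium, has its carbonyl carbon C8 bonded to the ring nitrogen N6, and N6 bears the formal positive charge. The pyrrolidine ring stands opposite N6 on the pyridine ring. The third partner, the isobutyrate, carries the formal negative charge on O9. On the right, O7 bears the isobutyryl group as an ester, O9 bears the former H7 in the neutral acid, and N6 is an uncharged ring nitrogen. Reading the two sides against each other, O7-C8 forms, H7-O9 forms, C8-N6 breaks and O7-H7 breaks. As drawn, the step is an acyl transfer from an acyl pyridinium ion to an alcohol, with a carboxylate taking the proton.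

Let us first reason from the structures alone, as a forecaster did. The forecaster was given the structures, the bonds that change, the method and what was asked, and no number. The forecaster reasoned that the pyrrolidino group would stabilise the cation and make C8 less electrophilic. The forecaster judged the isopropyl group beside C8 and the fully substituted carbon bearing O7 to be the main cost of the approach. The barrier should stand higher than for a primary alcohol and below that of an uncatalysed acylation. For the geometry, the forecaster reasoned that the alcohol would be a poor nucleophile until substantially deprotonated. A carboxylate in the gas phase should be a strong base. The forecaster expected H7 to sit close to O9 in the transition state. An alkoxide-like O7 should then close on C8. With hindered partners, the forecaster expected O7-C8 to stay clearly longer than a finished single bond.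

Now for the calculation. Both geometries and energies rest on a neural network potential named OrbMol v2. The potential imitates ωB97M-V/def2-TZVPD. Each electronic energy carries a correction from a small network trained on like steps at the potential's target DFT level. Counting starts at the minimum at the start of the path, with gas-phase electronic energy; at the reactant end the molecules lie together as a single complex.

The height you asked about comes out as a 3.2 kcal/mol barrier. The blind guess of 13.0 kcal/mol for the barrier lies 9.8 kcal/mol over the calculated value. For the step as a whole there is an energy of reaction of -32.9 kcal/mol from the first minimum to the last, with the products together as one complex. The start is one located arrangement of the partners, in one conformer, which need not be the lowest.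

Now take the bonds one at a time. Bond orders are of Wiberg's kind, by GFN2-xTB. The bond to the leaving nitrogen comes up for inspection with C8-N6 at 1.48 Å at the reactant end of the path beside a C8-N6 separation of 1.52 Å at the transition state. The same bond has a C8-N6 bond order of 0.84. The hydroxyl of the substrate shows O7-H7 at 1.01 Å at the reactant end beside O7-H7 at 1.09 Å in the transition structure. That bond has an O7-H7 bond order of 0.57.

Turn next to the new ester bond, which has an O7-C8 bond order of 0.37. Its geometry sets O7-C8 measuring 1.34 Å at the product end beside O7-C8 measuring 1.90 Å at the transition state. The forecast of 1.72 Å for O7-C8 is 0.18 Å shorter than the calculated value.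

That leaves the proton on its new oxygen, with an H7-O9 bond order of 0.26. Its geometry sets H7-O9 measuring 1.02 Å at the product end beside H7-O9 at 1.37 Å at the transition state. The forecast of 1.12 Å for H7-O9 is 0.25 Å shorter than the calculated value. Zero-point energy is missing from the electronic energies, while a hydrogen moves in this step. A hydrogen bond that is not drawn joins the former H7 to N6 at the end. A hydrogen bond that is not drawn joins a hydroxyl hydrogen that stays on its atom to a carbonyl oxygen (one bond from C8) at all three points. At the end of this path the pyridine has left the carbon; a shallow tetrahedral adduct on the way is not ruled out at the reference level.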